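`O=[C:6]([CH:3]=[N+:5]=[N-:7])[CH2:2]Cc1ccncc1`

The bonds at stake, C2-C3 to be made, C2-C6 and C3-N5 to be broken, can be read straight from the drawing of the step: `O=[C:6]([CH:3]=[N+:5]=[N-:7])[CH2:2]Cc1ccncc1>>[N:7]#[N:5].O=[C:6]=[CH:3][CH2:2]Cc1ccncc1`. The step drawn here, read from left to right, is a Wolff rearrangement.

The left side is a single molecule, a diazo ketone. Its carbonyl carbon C6 carries the oxygen and has two carbon neighbours, C3 and C2. C3 is the diazo carbon: it bears one hydrogen and a double bond to N5, and N5 has a double bond to the end nitrogen N7. As drawn, N5 carries the formal plus charge and N7 the formal minus charge. C2 is a methylene group. It carries a second methylene group that has no label, and that group is tied to a pyridine ring at the ring carbon across from the ring nitrogen. This ring has six atoms, and none of its bonds changes in the drawing.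

The right side has two molecules. C3-N5 breaks and N5-N7 rises to a triple bond, which gives dinitrogen, with no formal charges left on N5 or N7. C2-C6 breaks and C2-C3 is the new bond, so C2 has swapped its carbon partner from C6 to C3 and carries the chain and the pyridine ring with it. C6-C3 rises to a double bond. The organic product is a ketene: C6 now has double bonds to the oxygen and to C3 and nothing else, while C3 bears its hydrogen and C2.

The geometries come from B3LYP-D3(BJ)/def2-SVP; the barriers, electronic energies in the gas phase, count from the reactant at its lowest located minimum. This step's barrier reads 45.1 kcal/mol at B3LYP/def2-SVP and 44.2 kcal/mol at B3LYP-D3(BJ)/def2-SVP, a move by -0.9 kcal/mol. The class's own record, 97 steps computed alike: a median move of 0.0 kcal/mol, eight of ten from -0.7 kcal/mol to +0.8 kcal/mol: this step lies under the lower end of that span. Between B3LYP/def2-SVP and B3LYP-D3(BJ)/def2-SVP the class's median move is small, 0.0 kcal/mol: on a next step of this class computed alike it is the allowance that counts: 0.8 kcal/mol around the barrier at B3LYP/def2-SVP with the median added, as in eight of ten or more of these steps. For this step the sum did not come within the allowance: 45.1 kcal/mol, 0.9 kcal/mol from its barrier at B3LYP-D3(BJ)/def2-SVP. On the same geometries the more reliable ωB97M-V/def2-TZVP gives this step a barrier of 35.2 kcal/mol.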